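Two bonds have to be made in `C[C:7]#[N+:3][O-:1].CN(C)/[CH:2]=[CH:8]/C#N>>CN(C)[C@@H:2]1[O:1][N:3]=[C:7](C)[C@H:8]1C#N`, C7-C8 and O1-C2, and no bond has to be broken outright. The step drawn here, read from left to right, is a 1,3-dipolar cycloaddition of a nitrile oxide to an alkene. The nitrile oxide is the left-hand molecule, a chain of three heavy atoms, C7, N3 and O1, with a methyl group on C7. C7 is triply bonded to N3, N3 carries a formal positive charge, and O1, joined to N3 by a single bond, carries a formal negative charge. The alkene is the right-hand molecule, with C2 and C8 as its two doubly bonded carbons. C2 bears a dimethylamino group and one hydrogen, C8 bears a cyano group and one hydrogen, and the two groups stand trans across the double bond as drawn. The ends of the chain meet the alkene carbons in one drawn sense: C7 is joined to C8, the carbon with the cyano group, and O1 is joined to C2, the carbon with the dimethylamino group. C7-N3 drops to a double bond, and C8-C2 drops to a single bond. N3-O1 is drawn as a single bond on both sides of the arrow. The cyano and dimethylamino groups themselves take no part in the drawn bond changes. The product is neutral as drawn, with the formal charges gone, and holds a new ring of five atoms: O1, N3, C7, C8 and C2. C2 now bears the ring oxygen O1 beside its dimethylamino group, C8 now bears C7 beside its cyano group, and both carbons are drawn as stereocentres. Electronic energies in the gas phase, barriers from the separated molecules; both levels on geometries from B3LYP-D3(BJ)/def2-SVP. +2.2 kcal/mol: by so much this step's barrier moves from B3LYP-D3(BJ)/def2-SVP, 7.7 kcal/mol, to B3LYP-D3(BJ)/def2-TZVP, 9.9 kcal/mol. The class's own record, 1,453 steps computed alike: a median move of +2.9 kcal/mol, eight of ten from +2.1 kcal/mol to +4.0 kcal/mol: this step lies inside that span. What to allow for on a next step of this class computed alike: 1.1 kcal/mol around the barrier at B3LYP-D3(BJ)/def2-SVP with the class's median added, as in eight of ten or more of these steps. On this step itself 7.7 kcal/mol with the median added gives 10.6 kcal/mol, 0.7 kcal/mol from the 9.9 kcal/mol at B3LYP-D3(BJ)/def2-TZVP: within that allowance.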